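`CC[C:5](=[CH2:9])[CH2:7][O:4][C:8](OC)=[S:1]`

The bonds to make and break are S1-C9 and O4-C7 respectively, in `CC[C:5](=[CH2:9])[CH2:7][O:4][C:8](OC)=[S:1]>>CC[C:5]([CH2:9][S:1][C:8](OC)=[O:4])=[CH2:7]`. As drawn, from left to right, this step is a [3,3] rearrangement of an O-allylic thiono compound to the S-allylic thiolo compound, drawn as one step. The two molecules are isomers, each an open chain as drawn. Left side: C8 is the thiono carbon, with a double bond to S1, a single bond to O4 and a methoxy group. O4 links C8 to the methylene carbon C7. C7 is bonded to C5, and C5 carries an ethyl group and a double bond to the terminal methylene carbon C9. Right side: C8 has a double bond to O4, a single bond to S1 and the methoxy group. S1 links C8 to the methylene carbon C9. C9 is bonded to C5, and C5 carries the ethyl group and a double bond to C7, the terminal methylene carbon on this side. C8-O4 rises to a double bond and S1-C8 drops to a single bond. C7-C5 rises to a double bond and C5-C9 drops to a single bond. The two levels differ in how the energy is computed, not in the structures: the geometries are those of B3LYP-D3(BJ)/def2-SVP; all energies are electronic energies in the gas phase; by reaction energy is meant the difference between the reactant and the product, each at its lowest located minimum. This step's reaction energy reads -14.8 kcal/mol at B3LYP-D3(BJ)/def2-SVP and -16.9 kcal/mol at B3LYP-D3(BJ)/def2-TZVP; the shift is -2.1 kcal/mol. For this class (367 counted steps), the shift has its median at -2.3 kcal/mol; -2.7 kcal/mol to -1.8 kcal/mol holds eight of ten; this step is among those counted and lies inside that span. For a further step of this class, take 2.3 kcal/mol off the value at B3LYP-D3(BJ)/def2-SVP, and the result estimates that step's reaction energy at B3LYP-D3(BJ)/def2-TZVP; 0.5 kcal/mol is the margin, as far as that span reaches from the median; such a margin covers the move from one level to the other and says nothing of the error left at the second. Worked on this step, -14.8 kcal/mol less 2.3 kcal/mol makes -17.1 kcal/mol; the calculation at B3LYP-D3(BJ)/def2-TZVP has -16.9 kcal/mol, 0.2 kcal/mol away, inside the margin; the rule aside, 2.1 kcal/mol separates the value at B3LYP-D3(BJ)/def2-SVP from the value at B3LYP-D3(BJ)/def2-TZVP.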